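Look at what sits on the reacting atoms in `CC(C)/[CH:2]=[S+:3]/[O-:7].C1COC([C:5]#[CH:9])O1>>CC(C)[C@H:2]1[S:3][O:7][C:5](C2OCCO2)=[CH:9]1`. C2 carries an isopropyl group and a hydrogen and is double-bonded to S3, which holds the formal positive charge. O7 hangs on S3 and holds the formal negative charge. On the alkyne, C5 bears the cyclic acetal, a five-membered ring with two oxygens, and C9 is the terminal carbon with its hydrogen. The new bonds C2-C9 and O7-C5 form, and C2-S3 drops to a single bond. The ring that closes holds C2, C9, C5, O7 and S3, five atoms, with the triple bond between C5 and C9 left as its double bond.

As drawn, from left to right, this step is a 1,3-dipolar cycloaddition of a sulfine (a thiocarbonyl oxide) to an alkyne.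

The forecaster judged the cyclic acetal on C5 to be a weak activator of the triple bond. It expected the isopropyl group on C2 to add some cost as that carbon pyramidalizes. The forecaster reasoned that bending the linear alkyne toward a ring alkene would be the main source of the barrier. The forecaster reasoned that swapping a triple bond and a weak carbon-sulfur pi bond for two new sigma bonds should run clearly downhill. It expected the weak sulfur-oxygen single bond of the product to trim that gain.

How high is the climb over the saddle point? What follows is electronic energy at ωB97M-V/def2-TZVP on geometries from B3LYP-D3(BJ)/def2-SVP in the gas phase wherever nothing else is named, with each barrier counted from the complex of the two partners. The calculation arrives at a 24.5 kcal/mol barrier in electronic energy above the complex of the two partners at ωB97M-V/def2-TZVP//B3LYP-D3(BJ)/def2-SVP in the gas phase. The blind forecast of 22.0 kcal/mol for the barrier in electronic energy above the complex of the two partners at ωB97M-V/def2-TZVP//B3LYP-D3(BJ)/def2-SVP in the gas phase lies 2.5 kcal/mol under the calculated value.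

Same geometries, other levels. On the geometries optimised at B3LYP-D3(BJ)/def2-SVP, the saddle point's and those of the minima on both sides, the barrier in electronic energy above the complex of the two partners in the gas phase comes to 17.7 kcal/mol at B3LYP-D3(BJ)/def2-SVP, 20.7 kcal/mol at M06-2X/6-311+G(d,p), 26.0 kcal/mol at ωB97X-D/def2-TZVP and 24.5 kcal/mol at ωB97M-V/def2-TZVP. Two of those gaps can be spelled out. In electronic energy in the gas phase, the change from B3LYP-D3(BJ)/def2-SVP to M06-2X/6-311+G(d,p)//B3LYP-D3(BJ)/def2-SVP raises the barrier, counted from the complex of the two partners, by 3.0 kcal/mol. On the same footing, in electronic energy in the gas phase, the change from B3LYP-D3(BJ)/def2-SVP to ωB97X-D/def2-TZVP//B3LYP-D3(BJ)/def2-SVP raises the barrier, counted from the complex of the two partners, by 8.3 kcal/mol.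

Solvent comes last. Going from the gas phase to a conductor-like polarizable continuum model of acetonitrile at B3LYP-D3(BJ)/def2-SVP, in electronic energy, moves the barrier, counted from the complex of the two partners, by 0.1 kcal/mol, which counts as about the same. Next, going from the gas phase to the SMD (solvation model based on density) continuum model of acetonitrile at B3LYP-D3(BJ)/def2-SVP, in electronic energy, moves the barrier, counted from the complex of the two partners, by 0.4 kcal/mol, which counts as about the same. The other solvent on hand gets the same two treatments. Going from the gas phase to a conductor-like polarizable continuum model of toluene at B3LYP-D3(BJ)/def2-SVP, in electronic energy, moves the barrier, counted from the complex of the two partners, by 0.1 kcal/mol, which counts as about the same. Likewise, going from the gas phase to the SMD (solvation model based on density) continuum model of toluene at B3LYP-D3(BJ)/def2-SVP, in electronic energy, moves the barrier, counted from the complex of the two partners, by 0.4 kcal/mol, which counts as about the same.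

The step leads to the ring `CC(C)[C@@H]1C=C(C2OCCO2)OS1`. The step shows a reaction energy in electronic energy between the minima at the two ends of the path at ωB97M-V/def2-TZVP//B3LYP-D3(BJ)/def2-SVP in the gas phase that comes to -52.0 kcal/mol. The blind forecast of -35.0 kcal/mol for the reaction energy in electronic energy between the minima at the two ends of the path at ωB97M-V/def2-TZVP//B3LYP-D3(BJ)/def2-SVP in the gas phase lies 17.0 kcal/mol over the calculated value. It also shows a reaction energy in electronic energy between the minima at the two ends of the path at B3LYP-D3(BJ)/def2-SVP in the gas phase that comes to -61.8 kcal/mol.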